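Take the drawing as your starting point, and look at which groups sit on the reacting atoms. Here is the step: `CCC[NH2+:4][BH3-:9].COC[N:1]=[CH2:8]>>CCC[NH:4][BH2:9].COC[NH:1][CH3:8]`

What sits on N4? A propyl group, two hydrogens, one of them H4, and the boron atom B9, with a formal positive charge on N4. What sits on B9? Three hydrogens, one of them H9, and a formal negative charge. Now the partner on the other side of the plus sign. There N1 and C8 share a double bond: C8 is a methylene end, and N1 carries a methoxymethyl group. As drawn, from left to right, this step is a transfer of two hydrogens from an amine borane to an imine.

Which bonds must change? You can read that off the two sides. H4-N4 breaks and H4-N1 forms, and B9-H9 breaks and H9-C8 forms. C8-N1 drops to a single bond. So H4 moves from N4 to N1, and H9 moves from B9 to C8. What do you see on the right, then? N4 keeps its propyl group and one hydrogen, B9 keeps two hydrogens, and neither atom carries a formal charge. C8 is now the carbon of a methyl group, and N1 holds the former H4. Keep these four labels in front of you.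

The drawing takes you this far; the energies and the bond orders come from the calculation. Here the level is B3LYP-D3(BJ)/def2-SVP in the gas phase, energies are told in electronic energy and a barrier is measured from the complex of the two partners, save where something else is named. The bond orders are of Wiberg's kind, in the IAO basis.

Watch H4 and H9 now. Where do they stand at the opening of the stretch in which the bonds change? At 2% of the stretch of the path in which the bonds change, the electronic energy at B3LYP-D3(BJ)/def2-SVP in the gas phase is 6.3 kcal/mol above the complex of the two partners, with H4-N1 at 1.73 Å (bond order 0.11), H9-C8 at 2.16 Å (0.05), H4-N4 at 1.04 Å (0.79), B9-H9 at 1.24 Å (0.92).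

Stay with H4-N1 and H9-C8. Where does the transition state lie? The transition state comes at 48% of the stretch of the path in which the bonds change. Judged by how far the bond changes have come, the transition state is early. How high does it stand? The calculation gives a barrier that comes to 15.2 kcal/mol above the complex of the two partners, in electronic energy at B3LYP-D3(BJ)/def2-SVP in the gas phase. Beside it stands a barrier that comes to 20.5 kcal/mol above the complex of the two partners, in electronic energy at ωB97M-V/def2-TZVP//B3LYP-D3(BJ)/def2-SVP in the gas phase.

Now turn to H4. At the transition state, H4-N4 and H4-N1 are about equally far along. And what of H9? At the transition state, B9-H9 and H9-C8 are about equally far along. The path has a single stage.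

What do H4-N1, H9-C8, H4-N4 and B9-H9 look like towards the close of that stretch? At 96% of the stretch of the path in which the bonds change, the electronic energy at B3LYP-D3(BJ)/def2-SVP in the gas phase is 15.6 kcal/mol below the complex of the two partners, with H4-N1 at 1.02 Å (bond order 0.86), H9-C8 at 1.11 Å (0.88), H4-N4 at 1.97 Å (0.04), B9-H9 at 1.95 Å (0.06). The point at 96% of that stretch is not the path's end: its energy stands 12.4 kcal/mol above the minimum at the product end of the path. For the step as a whole you have a reaction energy of -28.0 kcal/mol between the minima at the two ends of the path, in electronic energy at B3LYP-D3(BJ)/def2-SVP in the gas phase.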